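In `CCC[C:2]([C-:8](S(C)(=O)=O)[N+:3](C)=[CH2:4])=[O:7]>>CCC[C:2]1=[C:8](S(C)(=O)=O)[N:3](C)[CH2:4][O:7]1`, the bond to be made is C4-O7. As drawn, from left to right, this step is a ring closure of an acyl azomethine ylide to a 4-oxazoline. The drawing shows no bond breaking outright. C8-C2 rises to a double bond. N3-C4 drops to a single bond. C2-O7 drops to a single bond. The reactant is an open chain with two formal charges on neighbouring atoms. C8 carries the negative charge and is bonded to the sulfur of the methylsulfonyl group, to the acyl carbon C2 and to N3. N3 carries the positive charge and bears a methyl group besides its double bond to C4, a methylene end. C2 bears a propyl chain and is the carbon of the carbonyl group whose oxygen is O7. The product carries no formal charge. Its five-membered ring runs O7, C2, C8, N3, C4 and back to O7, with the methylene carbon C4 now between N3 and O7. The barriers told here are electronic energies, all at B3LYP-D3(BJ)/def2-SVP; the geometries are those optimised in the gas phase, and a solvent model enters by single-point energies on them; each barrier stands above the reactant at its lowest located minimum. From the gas phase to a conductor-like polarizable continuum model of acetonitrile this step's barrier goes from 1.8 kcal/mol to 3.2 kcal/mol; that makes a shift of +1.4 kcal/mol. Taking the 43 counted steps of the class together, eight of ten shifts lie from +0.4 kcal/mol to +2.0 kcal/mol, around a median of +1.2 kcal/mol; this step is one of the counted; it lies within that span. If a further step of this class is in question, the barrier in the gas phase plus 1.2 kcal/mol serves as the estimate of the one in the conductor-like model of acetonitrile, plus or minus 0.8 kcal/mol, the farthest that the span runs from its median; no error of a continuum model is in that margin, only the spread of the shift; at 0.8 kcal/mol the margin is over half of the median's 1.2 kcal/mol: the rule says which way the barrier shifts rather than how far. With this step's own numbers the rule reads 1.8 kcal/mol plus 1.2 kcal/mol, or 3.0 kcal/mol; the calculation in the conductor-like model of acetonitrile gives 3.2 kcal/mol, and that leaves 0.2 kcal/mol, inside the margin; without the 1.2 kcal/mol of the rule the gap is 1.4 kcal/mol.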